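Which groups sit on or next to the reacting atoms of `FC(F)(F)[C:2]1=[C:9](C(F)(F)F)[C@@:1]2(c3cccc(Cl)c3)O[C@@H:3]1[CH:6]=[CH:7]2>>FC(F)(F)[c:2]1[c:9](C(F)(F)F)[c:1](-c2cccc(Cl)c2)o[cH:3]1.[CH:7]#[CH:6]`? C1 bears the meta-chlorophenyl group and C3 a hydrogen, while C6 and C7 bear one hydrogen each. A trifluoromethyl group stands on each of C2 and C9, the ring atoms next to C3 and C1.

The step drawn here, read from left to right, is a retro-Diels-Alder loss of an alkyne from a 7-oxanorbornadiene to a furan.

How are the atoms joined on the left side? The reactant is one bicyclic molecule. Its six-membered carbon ring runs C1, C9, C2, C3, C6, C7, and a bridging oxygen atom joins C1 to C3. The ring holds two carbon-carbon double bonds, C9-C2 and C6-C7.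

What stands on the right side? There are two molecules. One is the furan, a five-membered ring of C1, C9, C2, C3 and the oxygen atom. The other is acetylene, which consists of C6, C7 and their two hydrogens.

Which bonds are gone? C1-C7 breaks and C3-C6 breaks, in the same step.

Which bonds are new? No pair of atoms is joined on the right that stood apart on the left. The new bonding lies in the drawn orders: C1-C9 rises to a double bond, C2-C3 rises to a double bond, C9-C2 drops to a single bond, and C6-C7 rises to a triple bond.

The two reaction energies told here are taken between the separate, relaxed molecules of the two sides, as the product side's energy less the reactant side's; the class is one in which one molecule becomes two; a single level serves throughout, B3LYP-D3(BJ)/def2-SVP in the gas phase, for geometries and harmonic frequencies too; each species counts as an ideal gas at 1 atm, 298.15 K.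

The correction of this step is -14.1 kcal/mol: its reaction energy is 12.1 kcal/mol in electronic energy and -2.0 kcal/mol in free energy.

By itself the entropy term is -11.8 kcal/mol: each of the two products has translation and rotation of its own, where the one reactant had a single share; zero-point energy and thermal enthalpy make up the other -2.3 kcal/mol of the correction.

Whatever the class, over 8,144 computed steps in which one molecule becomes two, the largest with 24 non-hydrogen atoms, -15.1 kcal/mol is the median correction, and from -17.1 kcal/mol to -13.3 kcal/mol lie four in five; where no class is known, take 15.1 kcal/mol off the electronic reaction energy and keep a margin of 2.0 kcal/mol. That margin comes from the steps counted, most of which lose a small molecule, and does not hold for every class: many steps that split a molecule take off about 18 kcal/mol.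

Narrowed to this class (242 counted steps) the median correction is -15.6 kcal/mol and four in five fall between -17.3 kcal/mol and -14.8 kcal/mol; the step told here stands over that range.

The class's rule gives a further step's reaction energy in free energy as its electronic reaction energy less 15.6 kcal/mol, give or take 1.7 kcal/mol, as far as that range reaches from the median; such a margin covers the correction alone and says nothing of how accurate either reaction energy is.

For this step the coarser estimate is -3.0 kcal/mol, the computed value -2.0 kcal/mol: 1.0 kcal/mol away, inside the coarser rule's margin of 2.0 kcal/mol.

Worked with the class's median, 12.1 kcal/mol less 15.6 kcal/mol comes to -3.5 kcal/mol, 1.5 kcal/mol from the computed -2.0 kcal/mol, inside the class's margin of 1.7 kcal/mol; on this step the rule by the count of molecules is the closer of the two; a step beyond the end of the class's range that lies nearer the median can still lie inside the class's margin, which is that range's longer side.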